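`O=C(C(F)(F)F)[C@@H:5]1[CH:1]=[CH:6][CH2:4][O:2][S@:3]1=O`

Look at C5 in the drawing: it carries the trifluoroacetyl group and is bonded to S3. S3 bears a further oxygen besides O2, and O2 is joined to the methylene carbon C4. C1-C6 is the double bond of this six-membered ring. Now here is the change you have to follow: `O=C(C(F)(F)F)[C@@H:5]1[CH:1]=[CH:6][CH2:4][O:2][S@:3]1=O>>O=C(C(F)(F)F)/[CH:5]=[CH:1]/[CH:6]=[CH2:4].O=[S:3]=[O:2]`.

The step drawn here, read from left to right, is a retro-hetero-Diels-Alder loss of sulfur dioxide from a sultine to a diene.

What must happen to the bonds? C5-S3 breaks and C4-O2 breaks. C5-C1 rises to a double bond, and so does C6-C4. C1-C6 drops to a single bond, while O2-S3 gains double-bond character. The reacting atoms form a ring of six atoms at the transition state, which is exo, with the trifluoroacetyl carbonyl group s-cis to the forming C5-C1 double bond.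

How high should the climb be? The forecaster reasoned that this ring is fragile, with a weak linkage through sulfur and oxygen. It argued that the trifluoroacetyl group would gain conjugation in the product, and that this would lower the barrier. And the energy of the whole step? The forecaster reasoned that the two lost ring bonds would nearly balance the new pi bond and the strong sulfur-oxygen pi bond. It expected conjugation with the carbonyl to tip this balance only slightly, leaving the step on the uphill side.

So what does the calculation say? What follows is electronic energy at ωB97M-V/def2-TZVP on geometries from B3LYP-D3(BJ)/def2-SVP in the gas phase wherever nothing else is named, with each barrier counted from the reactant at its lowest located minimum. The saddle point stands at a barrier in electronic energy above the reactant at its lowest located minimum at ωB97M-V/def2-TZVP//B3LYP-D3(BJ)/def2-SVP in the gas phase that comes to 21.1 kcal/mol. The blind forecast of 22.0 kcal/mol for the barrier in electronic energy above the reactant at its lowest located minimum at ωB97M-V/def2-TZVP//B3LYP-D3(BJ)/def2-SVP in the gas phase was 0.9 kcal/mol too high, which counts as a hit.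

Now walk through the kinds of energy. Next in line comes a barrier in electronic energy with zero-point energy above the reactant at its lowest located minimum at ωB97M-V/def2-TZVP//B3LYP-D3(BJ)/def2-SVP in the gas phase that comes to 19.7 kcal/mol. Then you reach a barrier in enthalpy above the reactant at its lowest located minimum at ωB97M-V/def2-TZVP//B3LYP-D3(BJ)/def2-SVP in the gas phase that comes to 19.8 kcal/mol.

The free energy of activation is the free-energy gap between the saddle point and the reactant, the quantity that enters a rate expression. The calculation has a barrier in free energy (harmonic, 1 atm) above the reactant at its lowest located minimum at ωB97M-V/def2-TZVP//B3LYP-D3(BJ)/def2-SVP in the gas phase that comes to 19.6 kcal/mol. A separate treatment of the low modes gives a barrier in free energy (low modes after Grimme, 1 atm) above the reactant at its lowest located minimum at ωB97M-V/def2-TZVP//B3LYP-D3(BJ)/def2-SVP in the gas phase that comes to 19.5 kcal/mol. What about the standard state? You find a barrier in free energy (harmonic, 1 M) above the reactant at its lowest located minimum at ωB97M-V/def2-TZVP//B3LYP-D3(BJ)/def2-SVP in the gas phase that comes to 19.6 kcal/mol, and beside it a barrier in free energy (low modes after Grimme, 1 M) above the reactant at its lowest located minimum at ωB97M-V/def2-TZVP//B3LYP-D3(BJ)/def2-SVP in the gas phase that comes to 19.5 kcal/mol.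

What if you keep the geometries and change the level? The barrier in electronic energy above the reactant at its lowest located minimum in the gas phase, always with the saddle point and the minima on both sides as optimised at B3LYP-D3(BJ)/def2-SVP, comes to 14.1 kcal/mol at B3LYP-D3(BJ)/def2-SVP, 20.5 kcal/mol at PBE0-D3(BJ)/def2-SVP, 17.3 kcal/mol at PBE0-D3(BJ)/def2-TZVP and 21.1 kcal/mol at ωB97M-V/def2-TZVP. Measured from the geometry's own level, going from B3LYP-D3(BJ)/def2-SVP to PBE0-D3(BJ)/def2-SVP//B3LYP-D3(BJ)/def2-SVP, in electronic energy in the gas phase, raises the barrier, counted from the reactant at its lowest located minimum, by 6.4 kcal/mol. In the same way, going from B3LYP-D3(BJ)/def2-SVP to PBE0-D3(BJ)/def2-TZVP//B3LYP-D3(BJ)/def2-SVP, in electronic energy in the gas phase, raises the barrier, counted from the reactant at its lowest located minimum, by 3.2 kcal/mol.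

And a continuum solvent? Going from the gas phase to a conductor-like polarizable continuum model of acetonitrile at B3LYP-D3(BJ)/def2-SVP, in electronic energy, moves the barrier, counted from the reactant at its lowest located minimum, by 0.1 kcal/mol, which counts as about the same. Its companion model follows: going from the gas phase to the SMD (solvation model based on density) continuum model of acetonitrile at B3LYP-D3(BJ)/def2-SVP, in electronic energy, moves the barrier, counted from the reactant at its lowest located minimum, by 0.3 kcal/mol, which counts as about the same. Two further settings complete the set. Going from the gas phase to a conductor-like polarizable continuum model of toluene at B3LYP-D3(BJ)/def2-SVP, in electronic energy, moves the barrier, counted from the reactant at its lowest located minimum, by 0.1 kcal/mol, which counts as about the same. Going from the gas phase to the SMD (solvation model based on density) continuum model of toluene at B3LYP-D3(BJ)/def2-SVP, in electronic energy, moves the barrier, counted from the reactant at its lowest located minimum, by 0.1 kcal/mol, which counts as about the same.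

Where does the step lead? The path ends with a reaction energy of -3.0 kcal/mol in electronic energy between the minima at the two ends of the path at ωB97M-V/def2-TZVP//B3LYP-D3(BJ)/def2-SVP in the gas phase. The geometry's own level has a reaction energy of 0.4 kcal/mol in electronic energy between the minima at the two ends of the path at B3LYP-D3(BJ)/def2-SVP in the gas phase. Full separation gives a reaction energy of 1.0 kcal/mol in electronic energy between the separate, relaxed molecules of the two sides at ωB97M-V/def2-TZVP//B3LYP-D3(BJ)/def2-SVP in the gas phase. The blind forecast of 3.0 kcal/mol for the reaction energy in electronic energy between the separate, relaxed molecules of the two sides at ωB97M-V/def2-TZVP//B3LYP-D3(BJ)/def2-SVP in the gas phase was 2.0 kcal/mol too high, which counts as a hit.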